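The forecaster reasoned from `C[Si](C)(C)C[C:3]1=[CH:7][C@H:5]2O[C@@H:9]1[CH:6]=[CH:4]2>>C[Si](C)(C)C[C:3]#[CH:7].o1[cH:5][cH:4][cH:6][cH:9]1` that this oxygen-bridged bicycle should come apart fairly easily. The step drawn here, read from left to right, is a retro-Diels-Alder loss of an alkyne from a 7-oxanorbornadiene to a furan.

Reading the drawing: the bicycle is a six-membered carbon ring bridged by one oxygen. The oxygen links C5 and C9, C3 and C7 share one ring double bond, C4 and C6 share the other, and C3 carries the trimethylsilylmethyl group. On the right, C5, C4, C6 and C9 are the four carbons of furan, while C3 and C7 are the two carbons of the alkyne. Two bonds break, C5-C7 and C9-C3, and none forms.

The forecaster argued that the tense bicycle and the furan ring to be gained should both ease the cleavage. It expected a barrier clearly under that of a comparable cleavage giving an ordinary diene. Then it turned to the substituent. The forecaster reasoned that the breaking bonds should carry partial radical or polarized character. It reasoned that a carbon with silicon one atom further out should stabilize developing electron deficiency or spin at C3. The forecaster concluded that C9-C3 should therefore stretch more than C5-C7. Both bonds were expected to be stretched well past a normal single bond and to stop well short of separated products. The forecaster pictured a furan ring only partly flattened and an alkyne only partly linearized, and it concluded that the transition state should be central.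

On to the calculation. Unless something else is named, an energy here is a free energy (harmonic, 1 M) at ωB97M-V/def2-TZVP on geometries from B3LYP-D3(BJ)/def2-SVP in the gas phase, and a barrier is counted from the reactant at its lowest located minimum.

The height of the step comes first, and the calculation has a barrier in free energy (harmonic, 1 M) above the reactant at its lowest located minimum at ωB97M-V/def2-TZVP//B3LYP-D3(BJ)/def2-SVP in the gas phase that comes to 37.5 kcal/mol. The blind forecast of 28.0 kcal/mol for the barrier in free energy (harmonic, 1 M) above the reactant at its lowest located minimum at ωB97M-V/def2-TZVP//B3LYP-D3(BJ)/def2-SVP in the gas phase came out 9.5 kcal/mol too low.

For the overall balance, the two sides are separated by a reaction energy in free energy (harmonic, 1 M) between the separate, relaxed molecules of the two sides at ωB97M-V/def2-TZVP//B3LYP-D3(BJ)/def2-SVP in the gas phase that comes to -2.9 kcal/mol.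

The saddle point has a single imaginary frequency of 545i cm-1, and the path runs in one stage.

Next, the two bridging bonds, one at a time. The bond at C7 runs from C5-C7 measuring 1.55 Å at the reactant end of the path to C5-C7 measuring 2.09 Å at the transition state. The forecast of 2.15 Å for C5-C7 came out 0.06 Å too long, which counts as a hit.

The bond at C3 runs from C9-C3 measuring 1.56 Å at the reactant end of the path to C9-C3 measuring 2.21 Å at the transition state. The forecast of 2.30 Å for C9-C3 came out 0.09 Å too long, which counts as a hit.

Side by side, C9-C3 at the transition state, 2.21 Å, is longer than C5-C7, 2.09 Å.

As for the motion along the path, C5-C7 makes up 52% of the stretching of the two breaking bonds in the imaginary mode, and C9-C3 makes up 48% of the stretching of the two breaking bonds in the imaginary mode.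

Then the electronic side of the same structure. By bond order is meant the Wiberg bond order in the IAO basis, by charge the IAO charge, at B3LYP-D3(BJ)/def2-SVP.

The optimised saddle point has a bond order of 0.43 for C5-C7 at the transition state and a bond order of 0.37 for C9-C3. Around the ring that becomes furan, it has a bond order of 1.29 for C5-C4, a bond order of 1.32 for C6-C9 and a bond order of 1.55 for C4-C6. The alkyne carbons show a bond order of 2.37 for C3-C7.

How far along is the structure? C5-C7 has made 56% of its change in bond order, and C9-C3 has made 62% of its change in bond order. The two breaking bonds have made 59% of their change in bond order on average. The two bonds also give a synchronicity of 0.95 at the transition state.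

The blind forecast that the transition state would be central holds: the transition state is central.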